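Which bonds form and which break in the two reactions that follow, where are the two alike and where apart, and what does the calculation find for the way from each reactant to its saddle point?

The first reaction is `C[CH:11](C)[CH2:7][C:8](=O)C=O>>C[C:11](C)=[CH2:7].O=C[CH:8]=O`. C8-H11 forms. C11-H11 breaks and C7-C8 breaks. C11-C7 rises to a double bond. One bond forms and two break, then, and the reacting atoms C8, H11, C11 and C7 form a ring of four atoms at the transition state. The reactant `C[CH:11](C)[CH2:7][C:8](=O)C=O` is a keto aldehyde, an open chain of carbon atoms with two carbonyl groups next to each other: an aldehyde group at the end of the chain and, joined to it, the ketone carbon C8. On the other side of C8 stands the methylene carbon C7, and C7 is joined to C11, a carbon that bears two methyl groups and the hydrogen H11. H11 leaves C11 and ends on C8, the carbon that lets go of C7. What is there at the end are two molecules. One is `C[C:11](C)=[CH2:7]`, isobutene, in which C11 keeps its two methyl groups and is doubly bonded to C7, now a terminal methylene group. The other is `O=C[CH:8]=O`, glyoxal, in which C8 has turned from a ketone carbon into an aldehyde carbon with the former H11 on it, joined directly to the aldehyde group that was there from the start.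

The second reaction is `[H]/N=[C:12](\N)[N:9](O)[C:5](=C)[NH2:2]>>N=[C:12](N)[NH2:2].C=[C:5]=[N:9]O`. C12-N2 forms. N9-C12 breaks and C5-N2 breaks. N9-C5 rises to a double bond. Again one bond forms and two break, and the reacting atoms C12, N2, C5 and N9 form a ring of four atoms at the transition state. The reactant `[H]/N=[C:12](\N)[N:9](O)[C:5](=C)[NH2:2]` is a hydroxylated guanidine built around N9, a nitrogen with three different neighbours: a hydroxyl group, the carbon C12 and the carbon C5. C12 carries an imine nitrogen with one hydrogen and an amino group, which with N9 makes three nitrogen atoms on one carbon. C5 is one end of a carbon-carbon double bond whose other end is a methylene group, and it also bears the amino group N2. The amino group N2 moves with both its hydrogens from C5 to C12, and C12 lets go of N9. The products are `N=[C:12](N)[NH2:2]`, guanidine, where N2 has taken the place that N9 held on C12, and `C=[C:5]=[N:9]O`, in which C5 is doubly bonded on one side to the methylene carbon and on the other to N9, which keeps its hydroxyl group.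

Read off the drawings, the two reactions share a plan. In each, an open-chain molecule splits into two. In each, a group moves from one atom to the atom two places along the chain, the bond that held the receiving atom to the chain is cut, and the bond between the two atoms left behind becomes double. They part in what moves and in which elements take part. In the first reaction the traveller is a hydrogen atom, and its partners among the reacting atoms are all carbons. In the second reaction it is a nitrogen that brings two hydrogens along, and the reacting atoms are two carbons and two nitrogens. The double bond that appears lies between two carbons in the first reaction, between a carbon and a nitrogen in the second. The first reactant holds carbon, hydrogen and oxygen, with all ten of its hydrogens on carbon; the second holds four nitrogen atoms, and of its eight hydrogens two sit on carbon, five on nitrogen and one on oxygen.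

Sorted by what the drawings show, in the first reaction a hydrogen is among the atoms whose bonds form or break, in the second reaction none is; both start from one molecule and end as more than one. All barriers here stand at ωB97M-V/def2-TZVP on geometries from B3LYP-D3(BJ)/def2-SVP in the gas phase; each barrier is counted from the minimum at the reactant end of the path. Zero-point and thermal terms come from a frequency calculation at B3LYP-D3(BJ)/def2-SVP, at 298.15 K. For the first reaction, in kcal/mol: 67.3 in electronic energy, 63.7 with zero-point energy, 63.3 as an enthalpy, 65.1 as a free energy (harmonic, 1 atm), 64.5 as a free energy (low modes after Grimme, 1 M). For the second reaction, in kcal/mol: 66.4 in electronic energy, 65.2 with zero-point energy, 64.8 as an enthalpy, 65.8 as a free energy (harmonic, 1 atm), 65.5 as a free energy (low modes after Grimme, 1 M). A move of the standard state from 1 atm to 1 M changes neither free-energy barrier: one species goes in and one saddle point comes out in each reaction. Apart from the standard state, the last step moves the first reaction's barrier by about -0.6 and the second's by about -0.2 kcal/mol: the low modes' treatment after Grimme.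

For the keto aldehyde, whose H11 goes from C11 to C8, the first reaction's zero-point step, -3.6 kcal/mol, lies between the first and the last tenth of the 830 reactions from one molecule, where a hydrogen goes from carbon to carbon: median -3.7, first and last tenth -5.2 and -2.7 kcal/mol. The amino shift from C5 to C12 has its own company: the second reaction's zero-point step, -1.2 kcal/mol, lies between the first and the last tenth of the 2,894 reactions from one molecule with no hydrogen among the atoms whose bonds form or break, whose changing bonds close a ring of four: median -1.9, first and last tenth -3.3 and -0.8 kcal/mol. In the calculation, with hydrogen shift and amino shift next to each other, adding zero-point energy moves the first reaction's barrier by -3.6 and the second reaction's by -1.2 kcal/mol: the first reaction's step is the lower by 2.4 kcal/mol. Ten bonds to hydrogen can be counted off the drawn keto aldehyde and eight off the hydroxylated guanidine; above 2,500 cm-1 the first reaction has ten modes in the reactant and nine at the saddle point, the second eight and eight; in both the first count equals the number of bonds to hydrogen atoms. Of the bonds to hydrogen, one breaks in the hydrogen shift while the amino group keeps both of its own, and the modes above 2,500 cm-1 move the first reaction's barrier by -4.3 and the second's by -0.5 kcal/mol: the first reaction's part is the lower by 3.8 kcal/mol; all other modes together move the first's by +0.7 and the second's by -0.7 kcal/mol. Taking the hydrogen shift and the amino shift once again in one view, the zero-point step is the lower where a hydrogen is among the atoms whose bonds form or break, as in 78 of 100 pairs of this kind. The modes above 2,500 cm-1 are the stretches of the bonds to hydrogen; in the first reaction the hydrogen whose bond breaks has no such stretch at the saddle point, and that stretch's zero-point energy comes off the barrier. For the two fragmentations at large, the two barriers lie within 1.0 kcal/mol of each other at both ends of the series, in electronic energy and in free energy (low modes after Grimme, 1 M).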